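`O=[C:7]1[CH:8]=[C:6](C(F)(F)F)[C@H:9]1c1ccco1`

A trifluoromethyl group sits on C6 and a furyl group on the neighbouring C9 of a four-membered ring. The remaining ring atoms are the carbonyl carbon C7 and C8, which bears one hydrogen and is doubly bonded to C6. C9 also bears one hydrogen and closes the ring through its bond to C7. The reaction as drawn is `O=[C:7]1[CH:8]=[C:6](C(F)(F)F)[C@H:9]1c1ccco1>>O=[C:7]=[CH:8]/[C:6](C(F)(F)F)=[CH:9]\c1ccco1`. The step drawn here, read from left to right, is an electrocyclic ring opening of a cyclobutenone to a vinylketene. C7-C9 breaks, C7-C8 rises to a double bond, C6-C9 rises to a double bond, and C8-C6 drops to a single bond. The oxygen stays on C7, and in the open chain the furyl group and C8 stand on the same side of the C6-C9 double bond.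

From these structures the forecaster pictured the furyl group turning inward as the ring opens. It reasoned that this motion would keep the furyl group away from the trifluoromethyl group. The forecaster expected an electronic price at the transition state, since an inward group would interfere with the developing diene terminus. It expected a barrier above that of an opening with a substituent free to turn outward. For the two ends of the path, the forecaster thought that a ketene would be a less comfortable carbonyl than a cyclic ketone. It reasoned that opening the ring and conjugating the furyl group would roughly balance that penalty and the cost of the substituents across C6-C9. The forecaster expected the open form to lie close to the closed form, slightly above it.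

Unless something else is named, an energy here is an electronic energy at ωB97M-V/def2-TZVP on geometries from B3LYP-D3(BJ)/def2-SVP in the gas phase, and a barrier is counted from the minimum at the reactant end of the path. The climb to the saddle point comes out as a barrier of 28.8 kcal/mol in electronic energy above the minimum at the reactant end of the path at ωB97M-V/def2-TZVP//B3LYP-D3(BJ)/def2-SVP in the gas phase. The blind forecast of 30.0 kcal/mol for the barrier in electronic energy above the minimum at the reactant end of the path at ωB97M-V/def2-TZVP//B3LYP-D3(BJ)/def2-SVP in the gas phase was 1.2 kcal/mol too high, which counts as a hit.

Other numbers belong to the same saddle point once the energy is evaluated differently. The barrier in electronic energy above the minimum at the reactant end of the path in the gas phase, always with the saddle point and the minima on both sides as optimised at B3LYP-D3(BJ)/def2-SVP, comes to 24.6 kcal/mol at B3LYP-D3(BJ)/def2-SVP, 25.5 kcal/mol at B3LYP/6-31G(d), 24.9 kcal/mol at B3LYP-D3(BJ)/6-31G(d), 26.2 kcal/mol at PBE0-D3(BJ)/def2-TZVP and 28.8 kcal/mol at ωB97M-V/def2-TZVP. Each of these can be set against the value at the level of the geometries. In electronic energy in the gas phase, the change from B3LYP-D3(BJ)/def2-SVP to B3LYP/6-31G(d)//B3LYP-D3(BJ)/def2-SVP moves the barrier, counted from the minimum at the reactant end of the path, by 0.9 kcal/mol, which counts as about the same, and in electronic energy in the gas phase, the change from B3LYP-D3(BJ)/def2-SVP to B3LYP-D3(BJ)/6-31G(d)//B3LYP-D3(BJ)/def2-SVP moves the barrier, counted from the minimum at the reactant end of the path, by 0.3 kcal/mol, which counts as about the same. One further comparison remains on the same geometries. In electronic energy in the gas phase, the change from B3LYP-D3(BJ)/def2-SVP to PBE0-D3(BJ)/def2-TZVP//B3LYP-D3(BJ)/def2-SVP raises the barrier, counted from the minimum at the reactant end of the path, by 1.6 kcal/mol.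

The medium is the last thing varied, and two continuum models and two solvents enter here. Going from the gas phase to a conductor-like polarizable continuum model of toluene at B3LYP-D3(BJ)/def2-SVP, in electronic energy, moves the barrier, counted from the minimum at the reactant end of the path, by 0.8 kcal/mol, which counts as about the same, and going from the gas phase to the SMD (solvation model based on density) continuum model of toluene at B3LYP-D3(BJ)/def2-SVP, in electronic energy, raises the barrier, counted from the minimum at the reactant end of the path, by 1.2 kcal/mol. Going from the gas phase to a conductor-like polarizable continuum model of acetonitrile at B3LYP-D3(BJ)/def2-SVP, in electronic energy, raises the barrier, counted from the minimum at the reactant end of the path, by 1.5 kcal/mol, and going from the gas phase to the SMD (solvation model based on density) continuum model of acetonitrile at B3LYP-D3(BJ)/def2-SVP, in electronic energy, raises the barrier, counted from the minimum at the reactant end of the path, by 1.8 kcal/mol.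

What remains is where the step leads, the open vinylketene at the end of the path. The path closes with a -7.7 kcal/mol reaction energy in electronic energy between the minima at the two ends of the path at ωB97M-V/def2-TZVP//B3LYP-D3(BJ)/def2-SVP in the gas phase. The same two minima also show a -13.3 kcal/mol reaction energy in electronic energy between the minima at the two ends of the path at B3LYP-D3(BJ)/def2-SVP in the gas phase. The blind forecast of 2.0 kcal/mol for the reaction energy in electronic energy between the minima at the two ends of the path at ωB97M-V/def2-TZVP//B3LYP-D3(BJ)/def2-SVP in the gas phase was 9.7 kcal/mol too high.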